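Here is the drawing a synthetic chemist starts from: `[N-:7]=[N+:6]=[O:2].Fc1cc(F)cc(C[C:9]#[CH:1])c1>>Fc1cc(F)cc(C[c:9]2[o:2][n:6][n:7][cH:1]2)c1`. Nitrous oxide brings no groups at all. N7 stands at one end with a formal negative charge, N6 in the middle with a formal positive charge, and O2 at the other end. On the alkyne, C1 carries its hydrogen and nothing else. C9, the inner alkyne carbon, carries a methylene group, and behind that methylene stands a phenyl ring with two fluorines. The bonds that form are O2-C9 and N7-C1. The product carries a five-membered ring, with the methylene still on C9 and the hydrogen still on C1.

The step drawn here, read from left to right, is a 1,3-dipolar cycloaddition of nitrous oxide to an alkyne.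

The forecaster thought nitrous oxide a sluggish partner, with frontier orbitals poorly matched to a simple alkyne. The forecaster argued that the transition state would have to pay for bending the dipole and distorting the alkyne. The forecaster reasoned that the methylene would insulate the fluorinated ring from the alkyne. The ring should then give the step little help. The forecaster also reasoned that forming two sigma bonds at the cost of an alkyne pi bond and the dipole's cumulated pi system would release energy. It reasoned that the weak nitrogen-oxygen and nitrogen-nitrogen bonds of the ring would temper that gain.

Now for the climb itself. Unless something else is named, barriers are counted from the separated molecules and given in electronic energy, in the gas phase, at ωB97M-V/def2-TZVP//B3LYP-D3(BJ)/def2-SVP. This step has to clear a barrier of 28.3 kcal/mol above the separated molecules, in electronic energy at ωB97M-V/def2-TZVP//B3LYP-D3(BJ)/def2-SVP in the gas phase. The blind forecast of 28.0 kcal/mol for the barrier in electronic energy above the separated molecules at ωB97M-V/def2-TZVP//B3LYP-D3(BJ)/def2-SVP in the gas phase turned out 0.3 kcal/mol too low, which counts as a hit.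

A working chemist next wants to know how much that figure depends on the method. One set of structures, the saddle point and the minima on both sides as optimised at B3LYP-D3(BJ)/def2-SVP, gives a barrier in electronic energy above the separated molecules in the gas phase of 22.7 kcal/mol at B3LYP-D3(BJ)/def2-SVP, 20.5 kcal/mol at B3LYP-D3(BJ)/6-31G(d), 31.0 kcal/mol at ωB97X-D/def2-TZVP and 28.3 kcal/mol at ωB97M-V/def2-TZVP. Two of those figures can also be read as shifts from the method that made the geometries. In electronic energy in the gas phase, the change from B3LYP-D3(BJ)/def2-SVP to B3LYP-D3(BJ)/6-31G(d)//B3LYP-D3(BJ)/def2-SVP lowers the barrier, counted from the separated molecules, by 2.2 kcal/mol. In electronic energy in the gas phase, the change from B3LYP-D3(BJ)/def2-SVP to ωB97X-D/def2-TZVP//B3LYP-D3(BJ)/def2-SVP raises the barrier, counted from the separated molecules, by 8.3 kcal/mol.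

That leaves the far side of the saddle point, where the ring is closed. The path ends at a reaction energy that comes to -42.2 kcal/mol between the minima at the two ends of the path, in electronic energy at ωB97M-V/def2-TZVP//B3LYP-D3(BJ)/def2-SVP in the gas phase. The starting method has a reaction energy that comes to -40.3 kcal/mol between the minima at the two ends of the path, in electronic energy at B3LYP-D3(BJ)/def2-SVP in the gas phase. The full step has a reaction energy that comes to -45.8 kcal/mol between the separate, relaxed molecules of the two sides, in electronic energy at ωB97M-V/def2-TZVP//B3LYP-D3(BJ)/def2-SVP in the gas phase. The blind forecast of -45.0 kcal/mol for the reaction energy in electronic energy between the separate, relaxed molecules of the two sides at ωB97M-V/def2-TZVP//B3LYP-D3(BJ)/def2-SVP in the gas phase turned out 0.8 kcal/mol too high, which counts as a hit.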